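Which bonds have to change in `O=C(c1ccco1)[N:4]1[CH:5]=[CH:9][CH2:7]1>>O=C(c1ccco1)/[N:4]=[CH:5]/[CH:9]=[CH2:7]`? N4-C7 breaks. N4-C5 rises to a double bond, C9-C7 rises to a double bond, and C5-C9 drops to a single bond. The reactant carries a four-membered ring beside its furan ring, and the product keeps the furan ring alone. As drawn, from left to right, this step is a ring opening of N-acyl-2-azetines to N-acyl-1-azadienes.

Before accepting any figure for this step, a sceptic wants several things settled. How high does the saddle point stand above the reactant? Which energy is being quoted, and counted from where? Does the figure move when the kind of energy changes, when the method changes, when the medium changes? And where does the step end?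

An answer needs a convention first. Unless the sentence names something else, read every energy as electronic energy at ωB97M-V/def2-TZVP on geometries from B3LYP-D3(BJ)/def2-SVP in the gas phase and every barrier as measured from the reactant at its lowest located minimum. For the ring opening, the calculation finds a 35.1 kcal/mol barrier above the reactant at its lowest located minimum, in electronic energy at ωB97M-V/def2-TZVP//B3LYP-D3(BJ)/def2-SVP in the gas phase.

That figure is bare electronic energy. What does the zero-point term do to it? With that term included, the step shows a 33.5 kcal/mol barrier above the reactant at its lowest located minimum, in electronic energy with zero-point energy at ωB97M-V/def2-TZVP//B3LYP-D3(BJ)/def2-SVP in the gas phase. As a check on the direction, going from electronic energy to electronic energy with zero-point energy at B3LYP-D3(BJ)/def2-SVP in the gas phase lowers the barrier, counted from the reactant at its lowest located minimum, by 1.6 kcal/mol. Enthalpy is the next kind of energy to ask about, and here the step has a 33.4 kcal/mol barrier above the reactant at its lowest located minimum, in enthalpy at ωB97M-V/def2-TZVP//B3LYP-D3(BJ)/def2-SVP in the gas phase. The matching comparison is that going from electronic energy to enthalpy at B3LYP-D3(BJ)/def2-SVP in the gas phase lowers the barrier, counted from the reactant at its lowest located minimum, by 1.7 kcal/mol.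

The free energy of activation is the free-energy difference between the transition state and the reactant, the quantity on which a rate constant depends. This step has a 33.5 kcal/mol barrier above the reactant at its lowest located minimum, in free energy (harmonic, 1 atm) at ωB97M-V/def2-TZVP//B3LYP-D3(BJ)/def2-SVP in the gas phase. How much hangs on the treatment of the low modes? Treated after Grimme, they give a 33.5 kcal/mol barrier above the reactant at its lowest located minimum, in free energy (low modes after Grimme, 1 atm) at ωB97M-V/def2-TZVP//B3LYP-D3(BJ)/def2-SVP in the gas phase. And what of the standard state? The harmonic treatment then gives a 33.5 kcal/mol barrier above the reactant at its lowest located minimum, in free energy (harmonic, 1 M) at ωB97M-V/def2-TZVP//B3LYP-D3(BJ)/def2-SVP in the gas phase. The Grimme treatment gives a 33.5 kcal/mol barrier above the reactant at its lowest located minimum, in free energy (low modes after Grimme, 1 M) at ωB97M-V/def2-TZVP//B3LYP-D3(BJ)/def2-SVP in the gas phase.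

All of these figures rest on one method for the energy. What do other methods give on the same geometries? With the saddle point and the minima on both sides kept as optimised at B3LYP-D3(BJ)/def2-SVP, the barrier in electronic energy above the reactant at its lowest located minimum in the gas phase comes to 33.2 kcal/mol at B3LYP-D3(BJ)/def2-SVP, 36.7 kcal/mol at M06-2X/6-311+G(d,p), 37.3 kcal/mol at M06-2X/6-31G(d), 39.1 kcal/mol at ωB97X-D/def2-SVP and 35.1 kcal/mol at ωB97M-V/def2-TZVP. Taken singly, with B3LYP-D3(BJ)/def2-SVP as the reference, M06-2X/6-311+G(d,p)//B3LYP-D3(BJ)/def2-SVP gives a barrier, counted from the reactant at its lowest located minimum, that is 3.5 kcal/mol higher, in electronic energy in the gas phase. With the smaller basis, with B3LYP-D3(BJ)/def2-SVP as the reference, M06-2X/6-31G(d)//B3LYP-D3(BJ)/def2-SVP gives a barrier, counted from the reactant at its lowest located minimum, that is 4.1 kcal/mol higher, in electronic energy in the gas phase. The remaining comparison is that with B3LYP-D3(BJ)/def2-SVP as the reference, ωB97X-D/def2-SVP//B3LYP-D3(BJ)/def2-SVP gives a barrier, counted from the reactant at its lowest located minimum, that is 5.9 kcal/mol higher, in electronic energy in the gas phase.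

Does a surrounding continuum move the barrier? The barrier, counted from the reactant at its lowest located minimum, moves by 0.4 kcal/mol on the way from the gas phase into a conductor-like polarizable continuum model of acetonitrile, at B3LYP-D3(BJ)/def2-SVP, in electronic energy: the two values count as about the same. In the second model of that solvent, the barrier, counted from the reactant at its lowest located minimum, moves by 0.2 kcal/mol on the way from the gas phase into the SMD (solvation model based on density) continuum model of acetonitrile, at B3LYP-D3(BJ)/def2-SVP, in electronic energy: the two values count as about the same. Turning to the other solvent, the barrier, counted from the reactant at its lowest located minimum, moves by 0.2 kcal/mol on the way from the gas phase into a conductor-like polarizable continuum model of toluene, at B3LYP-D3(BJ)/def2-SVP, in electronic energy: the two values count as about the same. Its second model answers in turn: the barrier, counted from the reactant at its lowest located minimum, moves by 0.6 kcal/mol on the way from the gas phase into the SMD (solvation model based on density) continuum model of toluene, at B3LYP-D3(BJ)/def2-SVP, in electronic energy: the two values count as about the same.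

Where does the step end? The step ends with a -9.5 kcal/mol reaction energy between the minima at the two ends of the path, in electronic energy at ωB97M-V/def2-TZVP//B3LYP-D3(BJ)/def2-SVP in the gas phase. The reaction also shows a -10.1 kcal/mol reaction energy between the minima at the two ends of the path, in electronic energy at B3LYP-D3(BJ)/def2-SVP in the gas phase.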